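`CC(C)(C1CCC1)[C:9]#[CH:7].C[S:3][OH:2]`

Two bonds have to be made, C7-H2 and C9-S3, and one has to be broken, O2-H2, in the step `CC(C)(C1CCC1)[C:9]#[CH:7].C[S:3][OH:2]>>CC(C)(C1CCC1)[C:9](=[CH2:7])[S@:3](C)=[O:2]`. The step drawn here, read from left to right, is a syn addition of a sulfenic acid to an alkyne over five centres, giving the vinyl sulfoxide.

The two partners can be read straight off the drawing. In the alkyne, the terminal carbon C7 carries a hydrogen, and C9 is joined to a quaternary carbon that bears two methyl groups and a cyclobutane ring of four carbons. In the sulfenic acid, S3 carries a methyl group and O2, and O2 carries H2. In the drawn product, the former H2 stands on C7 and S3 stands on C9, with the methyl group still on sulfur and O2 bound to S3 alone. C7 and C9 are joined there by a double bond, and the S3-O2 bond has gone from single to double. The five centres of the step are thus C7, C9, S3, O2 and H2.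

What is open is how high the climb is, where its top lies, and how the bonds to H2 behave relative to each other.

For the energies that come up along the way, unless something else is named, barriers are counted from the complex of the two partners and given in electronic energy, in the gas phase, at B3LYP-D3(BJ)/def2-SVP. For the bonds, charges are IAO charges and bond orders are Wiberg bond orders in the IAO basis.

The atoms to watch are H2 on O2, and S3 with C9. Computed along the path, the point at 3% of the stretch of the path in which the bonds change has an electronic energy at B3LYP-D3(BJ)/def2-SVP in the gas phase of 7.7 kcal/mol above the complex of the two partners, with 1.88 Å for C7-H2 (bond order 0.07), 2.88 Å for C9-S3 (0.06), 0.99 Å for O2-H2 (0.79).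

How high is the climb? In the calculation, the step has a barrier that comes to 16.8 kcal/mol in electronic energy above the complex of the two partners at B3LYP-D3(BJ)/def2-SVP in the gas phase. Beside it stands a barrier that comes to 19.4 kcal/mol in electronic energy above the complex of the two partners at ωB97M-V/def2-TZVP//B3LYP-D3(BJ)/def2-SVP in the gas phase.

Where does the transition state lie? The transition state comes at 54% of the stretch of the path in which the bonds change. On a second measure, judged by how far the bond changes have come at the transition state, 41% on average (under 40% early, over 60% late), the transition state is central; the per cent of the stretch says where it lies on the way, which is another measure.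

Do O2-H2 and C7-H2, the two bonds to H2, change together or one after the other? Along the path O2-H2 and C7-H2 change together.

How do those two bonds stand at the transition state? O2-H2 and C7-H2 are about equally far along at the transition state.

And where on the stretch does C9-S3 stand? C9-S3 has made half of its change by 56% of the stretch of the path in which the bonds change. Along the path the bonds change in one stage.

Now look at S3 and H2 once more, with C9-S3 and O2-H2 as the bonds to read. The calculation has this: the point at 97% of the stretch of the path in which the bonds change has an electronic energy at B3LYP-D3(BJ)/def2-SVP in the gas phase of 7.2 kcal/mol below the complex of the two partners, with 1.10 Å for C7-H2 (bond order 0.89), 2.06 Å for C9-S3 (0.74), 1.96 Å for O2-H2 (0.05).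

At 97% of that stretch the path is not yet at its end: the energy there lies 6.9 kcal/mol above the minimum at the product end of the path. Overall, the step has a -14.1 kcal/mol reaction energy in electronic energy between the minima at the two ends of the path at B3LYP-D3(BJ)/def2-SVP in the gas phase. The def2-SVP basis is too small for the bonds of oxidised sulfur. This step's reaction energy is better taken from ωB97M-V/def2-TZVP, which on the same geometries gives -21.7 kcal/mol.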